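You asked: which number is the barrier of this step?

Let us start from the drawing: `C/[C:5](CC#N)=[S+:1]\[O-:6].COC(=O)[CH:8]=[CH2:4]>>COC(=O)[C@H:8]1[C@@:5](C)(CC#N)[S:1][O:6][CH2:4]1`. C5 bears a methyl group and a cyanomethyl group and is doubly bonded to S1, and S1 carries O6 with its negative charge. On the other partner, C8 bears the methyl ester group and is doubly bonded to the methylene end C4. Two new bonds are needed: C5-C8 forms and O6-C4 forms. Meanwhile C5-S1 drops to a single bond and C8-C4 drops to a single bond. The atoms C5, C8, C4, O6 and S1 end up in a ring of five atoms.

As drawn, from left to right, this step is a 1,3-dipolar cycloaddition of a sulfine (a thiocarbonyl oxide) to an alkene.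

From these structures the forecaster reasoned that the sulfine has a small frontier gap and that this gap should ease the barrier. It expected a clear release of energy from trading two pi bonds for two sigma bonds. The forecaster argued that the weak sulfur-oxygen single bond in the new ring and the lost conjugation of the ester with the alkene should temper that gain.

Before any number, we need a convention: the level is ωB97M-V/def2-TZVP//B3LYP-D3(BJ)/def2-SVP in the gas phase and the energies are given in electronic energy, unless something else is named; a barrier is counted from the separated molecules. The calculation gives the step a barrier of 19.2 kcal/mol in electronic energy above the separated molecules at ωB97M-V/def2-TZVP//B3LYP-D3(BJ)/def2-SVP in the gas phase. As for the height of the saddle point, the blind forecast of 17.0 kcal/mol for the barrier in electronic energy above the separated molecules at ωB97M-V/def2-TZVP//B3LYP-D3(BJ)/def2-SVP in the gas phase came out 2.2 kcal/mol too low.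

Now let us walk through the kinds of energy. Next comes a barrier of 20.6 kcal/mol in electronic energy with zero-point energy above the separated molecules at ωB97M-V/def2-TZVP//B3LYP-D3(BJ)/def2-SVP in the gas phase. After that stands a barrier of 20.0 kcal/mol in enthalpy above the separated molecules at ωB97M-V/def2-TZVP//B3LYP-D3(BJ)/def2-SVP in the gas phase.

The next kind is the quantity that enters the rate constant: what it costs, at a given temperature, to bring the starting state to the transition state.

For this step the calculation puts it at a barrier of 34.3 kcal/mol in free energy (harmonic, 1 atm) above the separated molecules at ωB97M-V/def2-TZVP//B3LYP-D3(BJ)/def2-SVP in the gas phase. Another treatment of the low modes gives a barrier of 34.9 kcal/mol in free energy (low modes after Grimme, 1 atm) above the separated molecules at ωB97M-V/def2-TZVP//B3LYP-D3(BJ)/def2-SVP in the gas phase. The standard state enters with a barrier of 32.4 kcal/mol in free energy (harmonic, 1 M) above the separated molecules at ωB97M-V/def2-TZVP//B3LYP-D3(BJ)/def2-SVP in the gas phase. The last kind brings a barrier of 33.0 kcal/mol in free energy (low modes after Grimme, 1 M) above the separated molecules at ωB97M-V/def2-TZVP//B3LYP-D3(BJ)/def2-SVP in the gas phase.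

So far every count began at the separated molecules. The two partners can also find each other before any bond changes. The step then shows a barrier of 25.9 kcal/mol in electronic energy above the complex of the two partners at ωB97M-V/def2-TZVP//B3LYP-D3(BJ)/def2-SVP in the gas phase. The same start carries a barrier of 28.9 kcal/mol in free energy (harmonic, 1 atm) above the complex of the two partners at ωB97M-V/def2-TZVP//B3LYP-D3(BJ)/def2-SVP in the gas phase. For the gap between the two zeros, counted from the complex of the two partners the barrier in electronic energy at B3LYP-D3(BJ)/def2-SVP in the gas phase is 10.5 kcal/mol higher than counted from the separated molecules. Keep basis-set superposition in mind: with a double-zeta basis, partners that sit close use each other's basis functions, so the complex and the saddle point both come out a few kcal/mol too low relative to the separated molecules.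

Last comes where the step leads. The path closes with a reaction energy in electronic energy between the minima at the two ends of the path at ωB97M-V/def2-TZVP//B3LYP-D3(BJ)/def2-SVP in the gas phase that comes to -26.3 kcal/mol. The step shows a reaction energy in electronic energy between the separate, relaxed molecules of the two sides at ωB97M-V/def2-TZVP//B3LYP-D3(BJ)/def2-SVP in the gas phase that comes to -33.6 kcal/mol. It also has a reaction energy in electronic energy between the minima at the two ends of the path at B3LYP-D3(BJ)/def2-SVP in the gas phase that comes to -30.2 kcal/mol. The blind forecast of -25.0 kcal/mol for the reaction energy in electronic energy between the separate, relaxed molecules of the two sides at ωB97M-V/def2-TZVP//B3LYP-D3(BJ)/def2-SVP in the gas phase came out 8.6 kcal/mol too high.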